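The starting sulfone, `O=[S:8]1(=O)[CH2:7][C:1](Cl)=[CH:3][C@H:9]1c1ccccc1`, is a five-membered ring made of S8, C7, C1, C3 and C9. Sulfur S8 carries two oxygens and is bonded to both C7 and C9. C7 is a methylene carbon, and its neighbour C1 carries the chlorine. C1 is doubly bonded to C3, which carries one hydrogen. C9 stands between C3 and S8, and it carries the phenyl group and one hydrogen. Written with labels on the reacting atoms, the first path is `O=[S:8]1(=O)[CH2:7][C:1](Cl)=[CH:3][C@H:9]1c1ccccc1>>O=[S:8]=O.Cl[C:1](=[CH2:7])/[CH:3]=[CH:9]\c1ccccc1`, and the second is `O=[S:8]1(=O)[CH2:7][C:1](Cl)=[CH:3][C@H:9]1c1ccccc1>>O=[S:8]=O.Cl[C:1](=[CH2:7])/[CH:3]=[CH:9]/c1ccccc1`.

On each path C7-S8 and C9-S8 break, and sulfur dioxide, `O=S=O`, leaves. C7-C1 rises to a double bond, C3-C9 rises to a double bond, and C1-C3 drops to a single bond. The bond changes are the same on the two paths. The fork lies in the geometry about C3-C9: one path ends in the Z-alkene, `C=C(Cl)/C=C\c1ccccc1`, and the other in the E-alkene, `C=C(Cl)/C=C/c1ccccc1`.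

The forecaster reasoned that the two paths would differ only in the sense of rotation at C9. It argued that C7 would have no preference because it carried only two hydrogens. An outward swing of the phenyl group should give the E-alkene with nothing near that group. An inward swing should bring the phenyl group toward the inward hydrogen on C7 and, the forecaster mistakenly thought, toward the hydrogen on C3, which in fact ends up trans to the phenyl group. The Z-alkene should then have its phenyl ring pushed out of the diene plane and should lose part of its conjugation. The forecaster thought that both effects would raise the Z-alkene path. The forecaster expected that the E-alkene path would have the lower barrier and that the gap would be the usual margin for forcing a phenyl group through the inner position of an opening ring.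

Unless something else is named, an energy here is an electronic energy at ωB97M-V/def2-TZVP on geometries from B3LYP-D3(BJ)/def2-SVP in the gas phase, and a barrier is counted from the reactant at its lowest located minimum. The blind forecast that the E-alkene path would have the lower barrier holds: the barrier in electronic energy above the reactant at its lowest located minimum at ωB97M-V/def2-TZVP//B3LYP-D3(BJ)/def2-SVP in the gas phase on the E-alkene path, 29.2 kcal/mol, is lower than that on the Z-alkene path, 34.5 kcal/mol. As for the size of the separation, the blind forecast of 3.5 kcal/mol for the gap by which the E-alkene path would lie below the other, both barriers taken in electronic energy above the reactant at its lowest located minimum at ωB97M-V/def2-TZVP//B3LYP-D3(BJ)/def2-SVP in the gas phase, came out 1.8 kcal/mol too small, which counts as a hit.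

In the calculation, the E-alkene path is favoured over the Z-alkene path, of the paths computed, and the barrier in electronic energy above the reactant at its lowest located minimum at ωB97M-V/def2-TZVP//B3LYP-D3(BJ)/def2-SVP in the gas phase of the E-alkene path lies 5.3 kcal/mol below that of the Z-alkene path.

The two product sets can be set against each other as well, with sulfur dioxide common to both and the alkene differing. For these separated molecules, the reaction energy in electronic energy between the separate, relaxed molecules of the two sides at ωB97M-V/def2-TZVP//B3LYP-D3(BJ)/def2-SVP in the gas phase on the Z-alkene path, 17.3 kcal/mol, is higher than that on the E-alkene path, 12.7 kcal/mol.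

The transition states themselves remain. Charges are IAO charges and bond orders are Wiberg bond orders in the IAO basis, at B3LYP-D3(BJ)/def2-SVP. Two bonds to sulfur break on each path, and the next question is how far each has come at its saddle point. Along the reaction coordinate, the transition state is central in both paths. For the two bonds to sulfur, at the Z-alkene transition state, C9-S8 is further along than C7-S8, and at the E-alkene transition state, C7-S8 is less advanced than C9-S8. The two paths are about the same in the share of its change in bond order that C7-S8 has made, the share of its change in bond order that C9-S8 has made, the charge on C7 and the charge on C9, all at the transition state. At the sulfur atom, the charge on S8 at the Z-alkene transition state, 1.49 e, is more negative than that at the E-alkene transition state, 1.52 e.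

Once more, for the same two saddle points, the barrier in electronic energy above the reactant at its lowest located minimum at B3LYP-D3(BJ)/def2-SVP in the gas phase on the E-alkene path, 15.5 kcal/mol, is lower than that on the Z-alkene path, 19.0 kcal/mol.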